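In the reaction `CC1(C)C[C@@H:7]2[CH:3]=[N:4][C@H:5]1[N:2]=[N:6]2>>CC1(C)C[CH:7]=[CH:3][N:4]=[CH:5]1.[N:6]#[N:2]`, the bridgehead carbon C5 carries N2 and N4 and is bonded to the quaternary carbon that bears the two methyl groups, while the bridgehead carbon C7 carries N6 and C3 and is bonded to a methylene group. Three bridges of two atoms each link C5 and C7: N2 and N6 joined by a double bond, N4 and C3 joined by a double bond, and the methylene group joined to the quaternary carbon. As drawn, from left to right, this step is a retro-Diels-Alder loss of dinitrogen from the bicyclic adduct of an azine and an alkene. Two bonds break, C7-N6 and N2-C5, and N6-N2 leaves as the triple bond of dinitrogen. The other product is a six-membered ring that retains both methyl groups on one carbon. In that ring, C7-C3 rises to a double bond, C5-N4 rises to a double bond, and N4-C3 drops to a single bond. How high is the saddle point between these two ends? Is its height one number, or does it shift when the same structures are evaluated by another method? And where does the step end in energy? For all of these questions, what follows is electronic energy at ωB97M-V/def2-TZVP on geometries from B3LYP-D3(BJ)/def2-SVP in the gas phase wherever nothing else is named, with each barrier counted from the reactant at its lowest located minimum. The climb to the saddle point comes out as a barrier of 10.8 kcal/mol in electronic energy above the reactant at its lowest located minimum at ωB97M-V/def2-TZVP//B3LYP-D3(BJ)/def2-SVP in the gas phase. The same three optimised structures can then be evaluated at other levels. With the saddle point and the minima on both sides kept as optimised at B3LYP-D3(BJ)/def2-SVP, the barrier in electronic energy above the reactant at its lowest located minimum in the gas phase comes to 7.5 kcal/mol at B3LYP-D3(BJ)/def2-SVP, 7.1 kcal/mol at B3LYP/6-31G(d), 11.2 kcal/mol at PBE0-D3(BJ)/def2-SVP and 10.8 kcal/mol at ωB97M-V/def2-TZVP. Each alternative can also be set against the level that supplied the geometries. For the first comparison, in electronic energy in the gas phase, the change from B3LYP-D3(BJ)/def2-SVP to B3LYP/6-31G(d)//B3LYP-D3(BJ)/def2-SVP moves the barrier, counted from the reactant at its lowest located minimum, by 0.4 kcal/mol, which counts as about the same. For the second, in electronic energy in the gas phase, the change from B3LYP-D3(BJ)/def2-SVP to PBE0-D3(BJ)/def2-SVP//B3LYP-D3(BJ)/def2-SVP raises the barrier, counted from the reactant at its lowest located minimum, by 3.7 kcal/mol. The last question concerns the end of the path. The step shows a reaction energy in electronic energy between the minima at the two ends of the path at B3LYP-D3(BJ)/def2-SVP in the gas phase that comes to -33.1 kcal/mol. The step has a reaction energy in electronic energy between the minima at the two ends of the path at ωB97M-V/def2-TZVP//B3LYP-D3(BJ)/def2-SVP in the gas phase that comes to -35.5 kcal/mol.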